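`CO[C:7]1=[C:8](OC)[C@@H:1](c2ccco2)[C:5]1=O`

What changes in this ring opening when a 2-furyl group on C1 takes the place of a cyclopropyl group?

Let us begin with the drawings, which already tell us a good deal. The 2-furyl member is `CO[C:7]1=[C:8](OC)[C@@H:1](c2ccco2)[C:5]1=O` and the cyclopropyl member is `CO[C:7]1=[C:8](OC)[C@@H:1](C2CC2)[C:5]1=O`. Each is a four-membered ring made of C1, C5, C7 and C8. C5 carries the carbonyl oxygen, C7 and C8 each carry a methoxy group, and C7 and C8 share the ring double bond. C1 carries a hydrogen and the group that varies. That group stands directly on one end of the bond that breaks, C5-C1. As the ring opens, C5-C7 rises to a double bond, C8-C1 rises to a double bond and C7-C8 drops to a single bond. The open-chain products are `COC(=C=O)/C(=C\c1ccco1)OC` for the 2-furyl member and `COC(=C=O)/C(=C\C1CC1)OC` for the cyclopropyl member.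

From these structures alone, a forecaster reasoned about the group on C1. A developing p orbital at C1 would be shared with a neighbouring pi system. The 2-furyl ring should conjugate directly with that orbital and with the alkene of the product. The forecaster judged that the cyclopropyl group would also help through its bent ring bonds, but that this help would be weaker than true pi conjugation. The forecaster expected the 2-furyl member to have the lower barrier, and it guessed a value for the gap between the two members.

Unless something else is named, an energy here is an electronic energy at ωB97M-V/def2-TZVP on geometries from B3LYP-D3(BJ)/def2-SVP in the gas phase, and a barrier is counted from the minimum at the reactant end of the path. The blind forecast that the 2-furyl member would have the lower barrier holds: the barrier in electronic energy above the minimum at the reactant end of the path at ωB97M-V/def2-TZVP//B3LYP-D3(BJ)/def2-SVP in the gas phase for the cyclopropyl member, 33.3 kcal/mol, is higher than that for the 2-furyl member, 30.6 kcal/mol. As for the size of the gap, the blind forecast of 3.0 kcal/mol for the gap by which the 2-furyl member would lie below the other, both barriers taken in electronic energy above the minimum at the reactant end of the path at ωB97M-V/def2-TZVP//B3LYP-D3(BJ)/def2-SVP in the gas phase, came out 0.3 kcal/mol too large, which counts as a hit. Read from one member to the other, the barrier in electronic energy above the minimum at the reactant end of the path at ωB97M-V/def2-TZVP//B3LYP-D3(BJ)/def2-SVP in the gas phase of the 2-furyl member lies 2.7 kcal/mol below that of the cyclopropyl member.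

Now let us look inside the two transition states, one feature at a time. The bond orders are of Wiberg's kind, in the IAO basis, at B3LYP-D3(BJ)/def2-SVP. The group stands on C1, and the bond to ask about next is C5-C1. Here, the two members are about the same in the C5-C1 distance and the share of its change in bond order that C5-C1 has made, all at the transition state. Then comes the place of the saddle point along the path: the transition state is late in both members.

Now the end of the step. The reaction energy in electronic energy between the minima at the two ends of the path at ωB97M-V/def2-TZVP//B3LYP-D3(BJ)/def2-SVP in the gas phase for the cyclopropyl member, 19.5 kcal/mol, is higher than that for the 2-furyl member, 18.4 kcal/mol.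

One further pair of barriers remains for you to compare with the gap above. The 2-furyl member has a barrier of 25.5 kcal/mol in electronic energy above the minimum at the reactant end of the path at B3LYP-D3(BJ)/def2-SVP in the gas phase for the 2-furyl member. The cyclopropyl member has a barrier of 29.4 kcal/mol in electronic energy above the minimum at the reactant end of the path at B3LYP-D3(BJ)/def2-SVP in the gas phase for the cyclopropyl member.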